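What happens to the atoms in this step, and how far does its barrier depend on the kind of calculation?

Look at the groups on and next to the reacting atoms in the reaction as drawn: `[CH:2]#[N+:3][CH2-:5].CC/[CH:8]=[CH:9]/[N+](=O)[O-]>>CC[C@@H:8]1[CH2:5][N:3]=[CH:2][C@H:9]1[N+](=O)[O-]`. As drawn, from left to right, this step is a 1,3-dipolar cycloaddition of a nitrile ylide to an alkene.

The ylide is a chain of three heavy atoms. C2, at one end, carries one hydrogen and a triple bond to N3. N3 bears the formal positive charge and a single bond to C5. C5, at the other end, carries two hydrogens and the formal negative charge. The alkene offers two reacting carbons, C8 and C9. C8 bears an ethyl group and one hydrogen; C9 bears a nitro group and one hydrogen. The drawing places these two groups on opposite sides of the double bond. Each alkene carbon therefore has one substituent directly on it, and the nitro group stands on the carbon that faces C2 in the labelling of the product.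

Now pair the ends. C2 meets C9, and the C2-C9 bond forms. C5 meets C8, and the C5-C8 bond forms. C9-C8 drops to a single bond. Two bonds form in this step, and no pair of bonded atoms comes apart in the drawing.

The product is a five-membered ring of four carbons and one nitrogen, and its ring atoms carry no formal charge. C8 and C9 keep their groups and hydrogens and are now drawn as stereocentres. C5 is a ring methylene bonded to N3 and C8, and C2, with its hydrogen, lies between C9 and N3, with a double bond to the nitrogen.

Both barriers are electronic energies in the gas phase, counted from the complex of the two partners, on geometries from B3LYP-D3(BJ)/def2-SVP. The two molecules first bind to a complex that lies 6.1 kcal/mol below them at B3LYP-D3(BJ)/def2-SVP; from the separated molecules the saddle point stands at 0.1 kcal/mol: the barriers here count from the complex, where the climb starts. One caution: in a basis of this size each partner borrows the other's basis functions once the two are close, which lowers the complex and the transition state by a few kcal/mol against the separated molecules (basis-set superposition). Between B3LYP-D3(BJ)/def2-SVP and B3LYP-D3(BJ)/def2-TZVP this step's barrier moves by +0.3 kcal/mol: from 6.2 kcal/mol to 6.5 kcal/mol. Eight of ten of the 193 steps of its class computed alike show a move between -0.3 kcal/mol and +0.7 kcal/mol, with a median of +0.3 kcal/mol: this step lies inside that span. The class's median move, +0.3 kcal/mol, is small: what counts on a next step of this class computed alike is the allowance: the barrier at B3LYP-D3(BJ)/def2-SVP with the median added came within 0.6 kcal/mol of the barrier at B3LYP-D3(BJ)/def2-TZVP in eight of ten or more of these steps. For this step the sum is 6.5 kcal/mol and the barrier at B3LYP-D3(BJ)/def2-TZVP 6.5 kcal/mol: 0.0 kcal/mol apart, within the allowance; with nothing added the two barriers lie 0.3 kcal/mol apart; this step is itself among the 193 steps counted.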